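The question is what barrier, what lengths of the changing bonds and what kind of transition state belong to the step `C=CC[N:6]=[N+:9]=[N-:2].C=CC(=O)[CH:8]=[CH2:5]>>C=CC[N:6]1[N:9]=[N:2][CH2:5][C@H:8]1C(=O)C=C`.

The forecaster pictured the three nitrogens of the azide adding across one vinyl arm of the ketone in a single move. As drawn, from left to right, this step is a 1,3-dipolar cycloaddition of an azide to an alkene. Partner A is `C=CC[N:6]=[N+:9]=[N-:2]`, which bears N2, N6 and N9, and partner B is `C=CC(=O)[CH:8]=[CH2:5]`, which bears C5 and C8.

In partner A the allyl chain is bonded to N6, N9 is the central nitrogen, and N2 is the terminal one, with the formal negative charge as drawn. In partner B, C5 is the terminal methylene carbon of one vinyl arm and C8 is its neighbour, bonded to the carbonyl carbon, while the second vinyl arm stays untouched. Two bonds form, N6-C8 and N2-C5, and they close a five-membered ring of N6, N9, N2, C5 and C8. The product keeps the allyl chain on N6 and the remaining vinyl ketone arm on C8. As drawn, N6-N9 and C8-C5 each drop to a single bond, while N9-N2 is drawn double on both sides.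

The forecaster mistook N2 for the nucleophilic end of the azide, which is in fact the substituted nitrogen N6, and reasoned that C5 would be the electron-poor end of the alkene. As part of the same mistake about the azide, it reasoned that N6 would be less nucleophilic with the allyl group on it. The forecaster expected N2-C5 to be noticeably shorter than N6-C8 at the saddle point, with both still long against a finished bond. The forecaster expected the addition to be slow, since the azide would have to bend and both partners would lose some conjugation. The forecaster expected the carbonyl group to help modestly by keeping its conjugation with the reacting double bond. The forecaster judged the height of the barrier above the complex of the two partners from these points. The forecaster expected the new bonds to be midway at the saddle point, which should make the transition state central.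

Turn to the calculation. The path has a single stage.

Take N6-C8. The product carries an N6-C8 distance of 1.46 Å at the product end of the path, and the saddle point carries an N6-C8 distance of 2.14 Å at the transition state. The forecast of 2.38 Å for N6-C8 turned out 0.24 Å too long.

At the other end of the azide stands N2-C5. The product has an N2-C5 distance of 1.48 Å at the product end of the path, and the optimised saddle point has an N2-C5 distance of 2.07 Å at the transition state. The forecast of 2.18 Å for N2-C5 turned out 0.11 Å too long, which counts as a hit.

Next comes the electronic structure of the saddle point. Bond orders are Wiberg bond orders in the IAO basis and charges are IAO charges, at B3LYP-D3(BJ)/def2-SVP. The two forming bonds show a bond order of 0.31 for N6-C8 at the transition state and a bond order of 0.41 for N2-C5. Among the partners' own bonds the optimised geometry has a bond order of 1.46 for N6-N9, a bond order of 1.48 for C8-C5 and a bond order of 2.05 for N9-N2.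

How far have the forming bonds come? N6-C8 stands at 32% of its change in bond order, and N2-C5 stands at 42% of its change in bond order. On average the two forming bonds stand at 37% of their change in bond order, and the saddle point shows a synchronicity of 0.87 at the transition state. The blind forecast that the transition state would be central does not hold: this is an early transition state.

What remains is the energy of the step. Unless the sentence names something else, read every energy as electronic energy at ωB97M-V/def2-TZVP on geometries from B3LYP-D3(BJ)/def2-SVP in the gas phase and every barrier as measured from the complex of the two partners. Bending each partner into its saddle-point shape has a price: the electronic distortion energy of partner A at B3LYP-D3(BJ)/def2-SVP in the gas phase, 23.7 kcal/mol, is larger than that of partner B, 7.4 kcal/mol. Their encounter brings an electronic interaction energy of -21.1 kcal/mol between the two distorted partners at the transition state at B3LYP-D3(BJ)/def2-SVP in the gas phase. Across the whole step the calculation arrives at a -26.3 kcal/mol reaction energy at ωB97M-V/def2-TZVP//B3LYP-D3(BJ)/def2-SVP in the gas phase, in electronic energy, between the minima at the two ends of the path.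

As for the height of the barrier, on the geometries optimised at B3LYP-D3(BJ)/def2-SVP, the saddle point's and those of the minima on both sides, the barrier in electronic energy above the complex of the two partners in the gas phase comes to 17.7 kcal/mol at B3LYP-D3(BJ)/def2-SVP, 21.2 kcal/mol at M06-2X/6-311+G(d,p), 23.2 kcal/mol at M06-2X/def2-TZVP, 20.6 kcal/mol at ωB97X-D/def2-SVP and 21.8 kcal/mol at ωB97M-V/def2-TZVP. The blind forecast of 19.0 kcal/mol for the barrier in electronic energy above the complex of the two partners at ωB97M-V/def2-TZVP//B3LYP-D3(BJ)/def2-SVP in the gas phase turned out 2.8 kcal/mol too low.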